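On the alkene `CC(=O)O[CH:2]=[CH2:6]`, the acetoxy group sits on C2, which also carries one hydrogen, and its neighbour C6 is a methylene end with two hydrogens. The acetoxy oxygen is the atom next to C2, and the carbonyl carbon of the ester is bonded to that oxygen. In the partner `[CH2:1]=[O+:3][O-:4]`, C1 is a methylene end joined by a double bond to O3, the middle atom, which bears the positive formal charge. O4 stands at the other end of the chain, bonded to O3, and bears the negative formal charge. The step as drawn is `[CH2:1]=[O+:3][O-:4].CC(=O)O[CH:2]=[CH2:6]>>CC(=O)O[C@@H:2]1[CH2:1][O:3][O:4][CH2:6]1`.

The step drawn here, read from left to right, is a 1,3-dipolar cycloaddition of a carbonyl oxide to an alkene.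

Reading across the arrow, two bonds form: C1-C2 and O4-C6. C1-O3 drops to a single bond, and C2-C6 drops to a single bond. The drawn product holds a five-membered ring with two neighbouring oxygens, and neither formal charge remains in it. The acetoxy group stays on C2, now a ring carbon, and C6 becomes a ring methylene bonded to O4. The acetoxy group is also the reference group for the shape of the transition state, which is endo.

Energies and bond orders now come in, and unless something else is named, an energy here is an electronic energy at B3LYP-D3(BJ)/def2-SVP in the gas phase, and a barrier is counted from the complex of the two partners. For the bonds, charges are IAO charges and bond orders are Wiberg bond orders in the IAO basis. Along the path the bonds change in one stage.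

Where does the transition state lie? The transition state lies at 33% of the stretch of the path in which the bonds change. The atoms to look at there are C1 with C2, and O4 with C6. At 33% of the stretch of the path in which the bonds change the electronic energy at B3LYP-D3(BJ)/def2-SVP in the gas phase is 2.3 kcal/mol above the complex of the two partners, with C1-C2 at 2.37 Å (bond order 0.24), O4-C6 at 2.32 Å (0.23).

How high is the barrier on the way to the new bonds C1-C2 and O4-C6? The calculation finds a barrier in electronic energy above the complex of the two partners at B3LYP-D3(BJ)/def2-SVP in the gas phase that comes to 2.3 kcal/mol, and beside it stands a barrier in electronic energy above the complex of the two partners at ωB97M-V/def2-TZVP//B3LYP-D3(BJ)/def2-SVP in the gas phase that comes to 4.3 kcal/mol.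

How far have C1-C2 and O4-C6 come in bond order at the transition state? The two forming bonds have made 22% of their change in bond order at the transition state, on average: by that measure (under 40% early, over 60% late) it is early; where it lies on the way, in per cent of the stretch, is another measure.

What do C1-C2 and O4-C6 look like near the close of the stretch? At 99% of the stretch of the path in which the bonds change the electronic energy at B3LYP-D3(BJ)/def2-SVP in the gas phase is 48.8 kcal/mol below the complex of the two partners, with C1-C2 at 1.60 Å (bond order 0.95), O4-C6 at 1.58 Å (0.90). The point at 99% of that stretch is not the path's end: its energy stands 10.0 kcal/mol above the minimum at the product end of the path. The step as a whole has a reaction energy of -58.8 kcal/mol in electronic energy between the minima at the two ends of the path at B3LYP-D3(BJ)/def2-SVP in the gas phase.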